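In `C/[N+:9]([O-:3])=[CH:4]/C1CC1.C[C:6](CC#N)=[CH2:1]>>C[N:9]1[O:3][CH2:1][C@@:6](C)(CC#N)[C@H:4]1C1CC1`, two new bonds have to be made, C4-C6 and O3-C1. On the nitrone `C/[N+:9]([O-:3])=[CH:4]/C1CC1`, C4 carries the cyclopropyl group and a hydrogen, N9 carries a methyl group and the formal positive charge, and O3 bears the formal negative charge. On the alkene `C[C:6](CC#N)=[CH2:1]`, C1 is the methylene end, and C6 carries a methyl group and a methylene link to the cyano group. C4-N9 drops to a single bond, and C6-C1 drops to a single bond. N9 and O3 stay joined, so the product `C[N:9]1[O:3][CH2:1][C@@:6](C)(CC#N)[C@H:4]1C1CC1` has a five-membered ring of N9, O3, C1, C6 and C4.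

As drawn, from left to right, this step is a 1,3-dipolar cycloaddition of a nitrone to an alkene.

The saddle point of this step has the endo shape; it and the minima on both sides were optimised at B3LYP-D3(BJ)/def2-SVP in gas phase. Every other level named below is a single point on those geometries. How high does the saddle point stand above the separated molecules? How far does that number differ from one level to the next, and what does each level give for the step as a whole?

Here the level is B3LYP-D3(BJ)/def2-SVP in the gas phase, energies are told in electronic energy and a barrier is measured from the separated molecules, save where something else is named. As the reference for all that comes, the calculation gives a barrier of 12.6 kcal/mol at B3LYP-D3(BJ)/def2-SVP in the gas phase, in electronic energy, above the separated molecules. The step as a whole has a reaction energy of -27.8 kcal/mol at B3LYP-D3(BJ)/def2-SVP in the gas phase, in electronic energy, between the separate, relaxed molecules of the two sides.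

Take B3LYP/6-31G(d) first, on those same geometries. This single point yields a barrier of 24.5 kcal/mol at B3LYP/6-31G(d)//B3LYP-D3(BJ)/def2-SVP in the gas phase, in electronic energy, above the separated molecules. For the step as a whole it yields a reaction energy of -18.7 kcal/mol at B3LYP/6-31G(d)//B3LYP-D3(BJ)/def2-SVP in the gas phase, in electronic energy, between the separate, relaxed molecules of the two sides. With B3LYP-D3(BJ)/def2-SVP as the reference, B3LYP/6-31G(d)//B3LYP-D3(BJ)/def2-SVP gives a barrier, counted from the separated molecules, that is 11.9 kcal/mol higher, in electronic energy in the gas phase.

Next comes B3LYP/def2-SVP, the same functional on a different basis set. Its single point yields a barrier of 24.7 kcal/mol at B3LYP/def2-SVP//B3LYP-D3(BJ)/def2-SVP in the gas phase, in electronic energy, above the separated molecules. The step as a whole comes with a reaction energy of -17.6 kcal/mol at B3LYP/def2-SVP//B3LYP-D3(BJ)/def2-SVP in the gas phase, in electronic energy, between the separate, relaxed molecules of the two sides. With B3LYP-D3(BJ)/def2-SVP as the reference, B3LYP/def2-SVP//B3LYP-D3(BJ)/def2-SVP gives a barrier, counted from the separated molecules, that is 12.1 kcal/mol higher, in electronic energy in the gas phase.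

Then B3LYP-D3(BJ)/def2-TZVP keeps the functional of the reference level and changes the basis set. The saddle point now stands at a barrier of 19.1 kcal/mol at B3LYP-D3(BJ)/def2-TZVP//B3LYP-D3(BJ)/def2-SVP in the gas phase, in electronic energy, above the separated molecules. For the step as a whole there is a reaction energy of -19.7 kcal/mol at B3LYP-D3(BJ)/def2-TZVP//B3LYP-D3(BJ)/def2-SVP in the gas phase, in electronic energy, between the separate, relaxed molecules of the two sides. With B3LYP-D3(BJ)/def2-SVP as the reference, B3LYP-D3(BJ)/def2-TZVP//B3LYP-D3(BJ)/def2-SVP gives a barrier, counted from the separated molecules, that is 6.5 kcal/mol higher, in electronic energy in the gas phase.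

Two levels with other functionals remain, ωB97M-V/def2-TZVP and ωB97X-D/6-311+G(d,p). The first of them yields a barrier of 18.2 kcal/mol at ωB97M-V/def2-TZVP//B3LYP-D3(BJ)/def2-SVP in the gas phase, in electronic energy, above the separated molecules. Its figure for the step as a whole is a reaction energy of -31.9 kcal/mol at ωB97M-V/def2-TZVP//B3LYP-D3(BJ)/def2-SVP in the gas phase, in electronic energy, between the separate, relaxed molecules of the two sides. With B3LYP-D3(BJ)/def2-SVP as the reference, ωB97M-V/def2-TZVP//B3LYP-D3(BJ)/def2-SVP gives a barrier, counted from the separated molecules, that is 5.6 kcal/mol higher, in electronic energy in the gas phase.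

The second yields a barrier of 18.0 kcal/mol at ωB97X-D/6-311+G(d,p)//B3LYP-D3(BJ)/def2-SVP in the gas phase, in electronic energy, above the separated molecules. Its figure for the step as a whole is a reaction energy of -30.3 kcal/mol at ωB97X-D/6-311+G(d,p)//B3LYP-D3(BJ)/def2-SVP in the gas phase, in electronic energy, between the separate, relaxed molecules of the two sides. With B3LYP-D3(BJ)/def2-SVP as the reference, ωB97X-D/6-311+G(d,p)//B3LYP-D3(BJ)/def2-SVP gives a barrier, counted from the separated molecules, that is 5.4 kcal/mol higher, in electronic energy in the gas phase.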